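`c1ccc(C(c2ccccc2)[S@H+:9][SiH2-:1])cc1`

Reacting atoms, as drawn: a diphenylmethyl carbon sits on S9, S9 also holds Si1 and H9, and Si1 carries two hydrogens of its own, in `c1ccc(C(c2ccccc2)[S@H+:9][SiH2-:1])cc1>>c1ccc(C(c2ccccc2)[S:9][SiH3:1])cc1`. As drawn, from left to right, this step is a shift of a hydrogen from sulfur to silicon in the Lewis adduct of a silylene with a single thiol molecule, the second half of the insertion into the S-H bond, computed in the gas phase.

Notes for later, reading the drawing. S9 is the sulfur and Si1 the silicon. The left side is one molecule with formal charges on two neighbouring atoms: plus on S9, minus on Si1. The two charges cancel, and the molecule as a whole is neutral. Each of these atoms has three bonded partners on this side. The carbon next to S9 bears one hydrogen besides its two phenyl rings.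

The right side is also one molecule, an uncharged sulfide, and an isomer of the left side: one species in, one species out. Here S9 has two partners, the diphenylmethyl carbon and Si1. Si1 has four partners, S9 and three hydrogens, and H9 is one of those three. Both formal charges are gone from the drawing.

The new bond on the product side is Si1-H9. The bond that is gone is S9-H9. H9 passes from S9 to Si1, and the atom it leaves and the atom it reaches are direct neighbours. Of the three hydrogens on Si1 in the product, H9 is the one that came from sulfur.

The two levels differ in how the energy is computed, not in the structures: the geometries are those of B3LYP-D3(BJ)/def2-SVP; reaction energies are differences between the reactant and the product, each at its lowest located minimum; the comparison is of electronic energies in the gas phase. At B3LYP-D3(BJ)/def2-SVP this step's reaction energy is -43.6 kcal/mol; at ωB97M-V/def2-TZVP it is -44.9 kcal/mol: a shift of -1.3 kcal/mol. For this class (141 counted steps), the shift has its median at -1.7 kcal/mol; -2.5 kcal/mol to -0.9 kcal/mol holds eight of ten; this step, not one of those counted, lies inside that span. On a further step of the class, take 1.7 kcal/mol off its reaction energy at B3LYP-D3(BJ)/def2-SVP to estimate the one at ωB97M-V/def2-TZVP, allowing 0.8 kcal/mol (how far that span reaches from its median); that margin is on the change of level alone. For this step the rule yields -43.6 kcal/mol less 1.7 kcal/mol, that is -45.3 kcal/mol, against -44.9 kcal/mol at ωB97M-V/def2-TZVP, a gap of 0.4 kcal/mol, inside the margin; the rule aside, 1.3 kcal/mol separates the value at B3LYP-D3(BJ)/def2-SVP from the value at ωB97M-V/def2-TZVP.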